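`[BH3-:9][NH3+:3].COC(C)(C)[CH:6]=[O:5]>>[BH2:9][NH2:3].COC(C)(C)[CH2:6][OH:5]` is the methoxy member and `[BH3-:9][NH3+:3].CC(C)(c1ccco1)[CH:6]=[O:5]>>[BH2:9][NH2:3].CC(C)(c1ccco1)[CH2:6][OH:5]` the 2-furyl member.

The pair shown is made of two reactions of a single class: from left to right as drawn, a transfer of two hydrogens from an amine borane to a carbonyl group each time.

The two reactions differ at one place: the methoxy member carries a methoxy group where the 2-furyl member carries a 2-furyl group. The methoxy group is attached through its oxygen. The 2-furyl group is a five-membered ring of four carbons and one oxygen, attached through a ring carbon adjacent to that oxygen. The left-hand side of each reaction holds the amine borane, with a formal negative charge on B9 and a formal positive charge on N3, and an aldehyde whose carbonyl group joins C6 and O5. The right-hand side of each holds a neutral molecule with two hydrogens on B9 and two on N3, and a primary alcohol. In both members, H3-O5 and H9-C6 are new bonds, H3-N3 and B9-H9 are gone, and C6-O5 drops to a single bond. The changed group sits on neither C6 nor O5. It stands on the quaternary carbon bonded to C6, two bonds from C6 and three from O5, on each side of the reaction. B9 and N3 belong to a separate molecule, with no bond to that group.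

Lower means further towards the negative; at 1.0 kcal/mol or less apart, two reaction energies are too close to call; either member's reaction energy is a difference between the separate, relaxed molecules of the two sides: right-hand side less left-hand side; the four reaction energies are electronic energies, computed for the gas phase; reactants and products keep the structures optimised at B3LYP-D3(BJ)/def2-SVP, at whichever level their energy is computed.

For the reaction energy at B3LYP/def2-SVP the calculation returns -25.0 kcal/mol for the methoxy member and -23.2 kcal/mol for the 2-furyl member: a difference of 1.8 kcal/mol, and the methoxy member lies lower.

At B3LYP-D3(BJ)/def2-SVP the methoxy member shows a reaction energy of -25.2 kcal/mol, the 2-furyl member one of -23.9 kcal/mol; the methoxy member's reaction energy is the lower of the two, by 1.3 kcal/mol.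

On paper, the 2-furyl member's reaction forwards and the methoxy member's backwards add up to an exchange, whose energy is the 2-furyl member's reaction energy less the methoxy member's.

On going from B3LYP/def2-SVP to B3LYP-D3(BJ)/def2-SVP the reaction energy of the methoxy member shifts by -0.2 kcal/mol, the one of the 2-furyl member by -0.7 kcal/mol; the difference was +1.8 kcal/mol and becomes +1.3 kcal/mol: a change of 0.5 kcal/mol.

In this class, where 271 pairs of 249 reactions are counted, the median sizes are 0.5 kcal/mol for the shift of a reaction energy and 0.3 kcal/mol for the change of a difference; in eight pairs out of ten the change stays at 0.6 kcal/mol or less; 202 pairs can be ranked at B3LYP/def2-SVP, and at B3LYP-D3(BJ)/def2-SVP the ranking is unchanged in 187, reversed in none and lost, as too close, in 15; that count includes this pair.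

For a pair of the class that was not counted, no correction is applied: the difference at B3LYP/def2-SVP is taken over at B3LYP-D3(BJ)/def2-SVP, and eight times out of ten that misses by 0.6 kcal/mol or less; the lower member stays the lower in 187 of 202 pairs that can be ranked; for a single reaction energy the median shift is 0.5 kcal/mol, above the difference's 0.3 kcal/mol yet under two times that; agreement between the two settings is counted; the accuracy of either level is a separate matter.

This pair: a change of 0.5 kcal/mol in the difference, within the 0.6 kcal/mol that covers eight pairs in ten; the methoxy member stays the lower member, at B3LYP/def2-SVP and at B3LYP-D3(BJ)/def2-SVP.

How often such an estimate holds was counted on some computed cases of the class; for further cases it may hold less often.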